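In `O=[N+]([O-])/[CH:5]=[CH:7]/[CH:6]=[CH2:3]` a nitro group sits on C5, at one end of the four-carbon chain C5, C7, C6, C3, and the other end, C3, is an unsubstituted methylene. In `O=C/[CH:8]=[CH:4]/C(F)(F)F` the double bond C4-C8 carries an aldehyde group on C8 and a trifluoromethyl group on C4. The product `O=C[C@H:8]1[C@@H:5]([N+](=O)[O-])[CH:7]=[CH:6][CH2:3][C@@H:4]1C(F)(F)F` is a cyclohexene. To reach it, C3-C4 forms and C5-C8 forms. C3-C6, C7-C5 and C4-C8 each drop to a single bond, and C6-C7 rises to a double bond. At the saddle point the reacting atoms form a ring of six atoms, endo, with the four-carbon chain s-cis. The nitro-bearing carbon thus ends up next to the aldehyde-bearing carbon, and the methylene next to the carbon with the trifluoromethyl group. How high is the barrier of this single saddle point, and what does that number depend on? A convention comes before any value: the level is ωB97M-V/def2-TZVP//B3LYP-D3(BJ)/def2-SVP in the gas phase and the energies are given in electronic energy, unless something else is named; a barrier is counted from the separated molecules. Under this convention the calculation finds a 14.4 kcal/mol barrier in electronic energy above the separated molecules at ωB97M-V/def2-TZVP//B3LYP-D3(BJ)/def2-SVP in the gas phase. The kinds of energy come next, one after another. With the vibrational ground state counted in, the step has a 16.3 kcal/mol barrier in electronic energy with zero-point energy above the separated molecules at ωB97M-V/def2-TZVP//B3LYP-D3(BJ)/def2-SVP in the gas phase. The enthalpy of activation is the difference in enthalpy between the saddle point and the chosen starting state, that is, the electronic energy with zero-point and thermal contributions included. For this step it appears as a 15.4 kcal/mol barrier in enthalpy above the separated molecules at ωB97M-V/def2-TZVP//B3LYP-D3(BJ)/def2-SVP in the gas phase. The next kind of energy yields a 30.3 kcal/mol barrier in free energy (harmonic, 1 atm) above the separated molecules at ωB97M-V/def2-TZVP//B3LYP-D3(BJ)/def2-SVP in the gas phase. How are the low modes treated? With the other treatment the same saddle point has a 31.1 kcal/mol barrier in free energy (low modes after Grimme, 1 atm) above the separated molecules at ωB97M-V/def2-TZVP//B3LYP-D3(BJ)/def2-SVP in the gas phase. Which standard state is meant? At the other standard state, with that same treatment of the low modes, the result is a 29.2 kcal/mol barrier in free energy (low modes after Grimme, 1 M) above the separated molecules at ωB97M-V/def2-TZVP//B3LYP-D3(BJ)/def2-SVP in the gas phase. What do other levels make of the same geometries? Side by side, keeping the structures of the saddle point and of the minima on both sides as B3LYP-D3(BJ)/def2-SVP gave them, the barrier in electronic energy above the separated molecules in the gas phase is 6.5 kcal/mol at B3LYP-D3(BJ)/def2-SVP, 18.5 kcal/mol at B3LYP/6-31G(d), 11.0 kcal/mol at M06-2X/6-311+G(d,p) and 14.4 kcal/mol at ωB97M-V/def2-TZVP. Against the level of the geometry itself the shifts are as follows: set against B3LYP-D3(BJ)/def2-SVP, B3LYP/6-31G(d)//B3LYP-D3(BJ)/def2-SVP raises the barrier, counted from the separated molecules, by 11.9 kcal/mol, both in electronic energy in the gas phase. Likewise, set against B3LYP-D3(BJ)/def2-SVP, M06-2X/6-311+G(d,p)//B3LYP-D3(BJ)/def2-SVP raises the barrier, counted from the separated molecules, by 4.5 kcal/mol, both in electronic energy in the gas phase. One quantity remains, the one with harmonic modes at the second standard state, and for it the computed value is a 28.4 kcal/mol barrier in free energy (harmonic, 1 M) above the separated molecules at ωB97M-V/def2-TZVP//B3LYP-D3(BJ)/def2-SVP in the gas phase.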